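`C[C:4](C)=[S+:5][O-:6].COc1cccc([C:3]#[CH:2])c1`

Two bonds have to be made, C4-C3 and O6-C2, and no bond has to break outright in `C[C:4](C)=[S+:5][O-:6].COc1cccc([C:3]#[CH:2])c1>>COc1cccc([C:3]2=[CH:2][O:6][S:5][C:4]2(C)C)c1`. The first partner is a chain of three atoms. C4 carries two methyl groups and is double-bonded to S5, S5 bears a formal positive charge, and O6, joined to S5 by a single bond, bears a formal negative charge. The second partner is a terminal alkyne. C2 carries the hydrogen, C3 carries an aryl ring, and a methoxy group stands meta to the alkyne on that ring. The two ends of the chain, C4 and O6, are the atoms that bond to the alkyne. The pairing as drawn is specific: C4 bonds to C3, the carbon with the aryl ring, and O6 bonds to C2, the carbon with the hydrogen. C4-S5 drops to a single bond. C3-C2 drops to a double bond. S5-O6 is drawn as a single bond on both sides, and S5 stays joined to C4 and O6. The product is a five-membered ring of C3, C2, O6, S5 and C4, and it bears no formal charges. In that ring C4 has four single bonds, to its two methyl groups, to S5 and to C3. O6 links S5 to C2, and C2 keeps its hydrogen. No hydrogen moves, and the aryl ring and the methoxy group take no part in the bond changes. At the saddle point the reacting atoms form a ring of five atoms, C4, S5, O6, C2 and C3.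

No structure was relaxed in a solvent: each number there rests on single points at the gas-phase geometries and is set against the gas phase; energies are electronic, at B3LYP-D3(BJ)/def2-SVP, the barrier counted from the complex of the two partners; 0.5 kcal/mol or less counts as about the same. For the saddle point joining C4 to C3 and O6 to C2, the calculation gives a barrier of 21.7 kcal/mol in the gas phase. For acetonitrile, the conductor-like model raises the barrier by 2.2 kcal/mol; SMD raises it by 1.5 kcal/mol. For toluene, the conductor-like model raises the barrier by 1.2 kcal/mol; SMD raises it by 0.6 kcal/mol. Of the two solvents in the conductor-like model, acetonitrile gives the higher barrier, by 1.0 kcal/mol. Charges are IAO charges. The labelled atoms are C4, S5 and O6 of the chain and C3 and C2 of the alkyne, and at them C4-C3 and O6-C2 form, C4-S5 drops to a single bond, C3-C2 drops to a double bond, and S5-O6 is the bond between S5 and O6. Signs aside, the labelled atoms bear 0.50 e less charge at the transition state than at the reactant end of the path. Take 100 steps computed alike whose labelled atoms bear over 0.10 e less charge, signs aside, at the transition state: acetonitrile in the conductor-like model lowers the barrier in 31 of them, leaves it about the same in 35 and raises it in 34; this step is among the 34 with the higher barrier; in SMD acetonitrile raises this step's barrier. Oxidised sulfur needs a larger basis than def2-SVP. B3LYP-D3(BJ)/def2-SVP puts this step's gas-phase barrier too low: on the same geometries ωB97M-V/def2-TZVP gives 30.3 kcal/mol.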